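`O=[c:3]1[o:8][n:2][c:6](-[c:1]2ccccc2F)[o:5]1>>O=[C:3]=[O:8].Fc1cccc[c:1]1[N:2]=[C:6]=[O:5]`

`COc1cc[c:1](-[c:6]2[n:2][o:8][c:3](=O)[o:5]2)cc1>>COc1cc[c:1]([N:2]=[C:6]=[O:5])cc1.O=[C:3]=[O:8]`

The two reactions drawn here belong to one class: read from left to right, each is a loss of carbon dioxide from a dioxazolone to an isocyanate (the Lossen type).

The single change between the two structures is the group on C6: the 2-fluorophenyl member carries a 2-fluorophenyl ring there, the 4-methoxyphenyl member a 4-methoxyphenyl ring. Each reactant contains a five-membered ring of two carbons, two oxygens and one nitrogen. In that ring, C3 bears an exocyclic carbonyl oxygen and is bonded to O5 and O8, O8 is bonded to N2, and N2 is double-bonded to C6, which is bonded to O5. The same bonds change in both members. C1-N2 forms, and three bonds break: C1-C6, N2-O8 and C3-O5. C6-O5 rises to a double bond, and O8-C3 rises to a double bond. The varied group stands directly on C6, an atom that loses a bond, and its attachment carbon C1 exchanges C6 for N2 as partner. The fluorine atom stands on a ring carbon next to C1; the methoxy group stands on the ring carbon opposite C1. Each member gives carbon dioxide, made up of C3, O8 and the carbonyl oxygen, and an isocyanate, in which N2 bears the phenyl ring through C1 and is double-bonded to C6, itself double-bonded to O5.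

The zero of both barriers is the reactant at its lowest located minimum; the kind of energy and the medium stay the same throughout: electronic energy, in the gas phase; one set of geometries, from B3LYP-D3(BJ)/def2-SVP, serves both levels; gaps of 1.0 kcal/mol or less are left uncalled. The 2-fluorophenyl member's barrier stands at 48.1 kcal/mol and the 4-methoxyphenyl member's at 49.4 kcal/mol at M06-2X/def2-TZVP; the gap is 1.3 kcal/mol, and the lower barrier is the 2-fluorophenyl member's. The 2-fluorophenyl member comes to a barrier of 43.2 kcal/mol at ωB97M-V/def2-TZVP, the 4-methoxyphenyl member to one of 44.8 kcal/mol: the 2-fluorophenyl member has the lower one, by 1.6 kcal/mol. With the change of level the 2-fluorophenyl member's barrier moves by -4.9 kcal/mol and the 4-methoxyphenyl member's by -4.6 kcal/mol; the gap between the two, counted as the 4-methoxyphenyl member's barrier less the 2-fluorophenyl member's, changes from +1.3 kcal/mol to +1.6 kcal/mol, by 0.3 kcal/mol. Among 269 counted pairs that 190 reactions of the class form, the same change of level moves a barrier by 4.6 kcal/mol in the median and a pair's gap by 0.1 kcal/mol, sizes without sign; eight of ten gaps move by 0.2 kcal/mol or less; 44 of the pairs have a gap that is called at M06-2X/def2-TZVP: at ωB97M-V/def2-TZVP the order is kept in 42 of these, turned round in none and too close to call in 2; this pair is one of those counted. With a further pair of the class in view, the gap at M06-2X/def2-TZVP stands for the gap at ωB97M-V/def2-TZVP, give or take 0.2 kcal/mol in eight cases of ten; the barriers themselves move at least twice as far: 4.6 kcal/mol in the median against 0.1 kcal/mol; how true either level is lies outside these numbers. Worked on this pair: a move of 0.3 kcal/mol, beyond the 0.2 kcal/mol that eight of ten keep; the pair's order holds: the 2-fluorophenyl member has the lower barrier at M06-2X/def2-TZVP and at ωB97M-V/def2-TZVP.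

How often such an estimate holds was counted on some computed cases of the class; for further cases it may hold less often.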